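`CC(=O)O[CH2:1][C:3]1([N+:7](=[O:2])[O-:6])CCCCC1`

An acetate ester oxygen sits on C1, a methylene carbon with H1 as one of its hydrogens, and a nitro group sits on the neighbouring C3, which is also a member of a six-membered carbon ring: `CC(=O)O[CH2:1][C:3]1([N+:7](=[O:2])[O-:6])CCCCC1>>CC(=O)O[CH:1]=[C:3]1CCCCC1.[N:7](=[O:2])[OH:6]`. As drawn, from left to right, this step is a five-centre loss of nitrous acid from a nitroalkane. The nitro group is attached through N7, which bears a formal positive charge; O2 is drawn double to N7, and O6 is drawn single to N7 with a formal negative charge. Counted through the bonds of the reactant, the chain from H1 to O6 runs over C1, C3 and N7. C3-N7 breaks, and the nitro group leaves the ring carbon. H1-C1 breaks in the same step, H1 passes to O6, and the new H1-O6 bond forms. C1-C3 rises to a double bond, which stands outside the ring in the product `CC(=O)O[CH:1]=[C:3]1CCCCC1`, where C1 bears one hydrogen and the ester oxygen. The second product, `[O:2]=[N:7][OH:6]`, is nitrous acid, with the former H1 on O6 and formal charges on neither N7 nor O6. The geometries are those optimised in the gas phase, and a solvent model enters by single-point energies on them; all barriers rest on electronic energies from B3LYP-D3(BJ)/def2-SVP; as its zero a barrier has the reactant at its lowest located minimum. This step has a barrier of 48.6 kcal/mol in a conductor-like polarizable continuum model of acetonitrile and one of 49.0 kcal/mol in the SMD (solvation model based on density) continuum model of acetonitrile, a shift of +0.4 kcal/mol with the change of model. Across the 74 steps counted in this class, the median of the shifts is +0.4 kcal/mol, and +0.1 kcal/mol to +0.7 kcal/mol is the span of eight in ten; this step is one of the counted; it lies within that span. As for a further step of this class, add 0.4 kcal/mol to its barrier in the conductor-like model of acetonitrile to estimate the one in the SMD model of acetonitrile; that estimate has a margin of 0.3 kcal/mol, the farthest that the span runs from its median; the margin tells how well the one model's barrier can stand in for the other's, nothing on either model's accuracy; with 0.3 kcal/mol of margin on 0.4 kcal/mol, eight cases of ten share the sign of the shift, while its size runs from +0.1 kcal/mol to +0.7 kcal/mol. Put to this step, the rule gives 48.6 kcal/mol plus 0.4 kcal/mol, or 49.0 kcal/mol: to the tenth the barrier computed in the SMD model of acetonitrile; the barrier in the conductor-like model of acetonitrile, left as it is, lies 0.4 kcal/mol from the value computed in the SMD model of acetonitrile.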